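`C[Si](C)(C)[C:9]#[N+:3][O-:8].C1[CH:7]=[CH:2]1`

C9-C7 and O8-C2 are the two bonds to make, and C7-C2 drops to a single bond in the same step. C9-N3 is drawn as a triple bond in the starting molecule and as a double bond in the product. Nothing breaks as drawn, so every atom of both partners ends up in one molecule: `C[Si](C)(C)[C:9]#[N+:3][O-:8].C1[CH:7]=[CH:2]1>>C[Si](C)(C)[C:9]1=[N:3][O:8][C@@H:2]2C[C@H:7]12`.

Partner one is trimethylsilyl nitrile oxide, `C[Si](C)(C)[C:9]#[N+:3][O-:8]`. Reading along its chain, silicon carries three methyl groups and is bonded to C9, C9 is bonded to N3, and N3 is bonded to O8. N3 has the formal plus charge and O8 the formal minus charge. C9 has no hydrogen, and the trimethylsilyl group sits directly on this reacting carbon.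

Partner two is cyclopropene, `[CH:2]1=[CH:7]C1`. Its three-membered ring consists of C7, C2 and one unlabelled methylene carbon. C7 and C2 are the two alkene carbons, each with one hydrogen, and each is bonded to the methylene carbon. Neither has any other substituent.

The product, `C[Si](C)(C)[C:9]1=[N:3][O:8][C@@H:2]2C[C@H:7]12`, has two rings that share C2 and C7. The new five-membered ring runs C9, N3, O8, C2, C7 and back to C9. The three-membered ring of C2, C7 and the methylene carbon is still there. The trimethylsilyl group stays on C9, which is now a ring carbon. C2 and C7 each keep their hydrogen and are drawn as stereocentres. The formal charges on N3 and O8 are gone.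

At the transition state the reacting atoms C9, N3, O8, C2 and C7 form a ring of five atoms.

54 reactions that we have computed ourselves make up a card of this reaction's class: each, as drawn, a 1,3-dipolar cycloaddition of a nitrile oxide to an alkene, each with a path that joins its two ends; all of them pair a nitrile oxide with a cyclopropene. Energies are electronic energies at ωB97M-V/def2-TZVP//B3LYP-D3(BJ)/def2-SVP in the gas phase; a barrier counts from the separated molecules. The card's barriers have a median of 9.7 kcal/mol; eight of ten lie between 8.6 kcal/mol and 12.7 kcal/mol. The card's test on itself: each member is left out in turn and given the median of the others; the mean absolute error is 1.4 kcal/mol, and 70% of the estimates lie within two kcal/mol. For this reaction the estimate, the median of the other members, is 9.7 kcal/mol. The barrier from the calculation itself is 14.1 kcal/mol. Against the card's middle eight tenths this barrier lies over the span's upper end. The estimate came out 4.4 kcal/mol too low, a miss larger than the card's mean error of 1.4 kcal/mol. At the saddle point, for C9-C7 the card's middle eight tenths run from 2.26 Å to 2.31 Å, the card's estimate is 2.28 Å, the calculated length 2.20 Å; for O8-C2 the card's middle eight tenths run from 2.35 Å to 2.52 Å, the card's estimate is 2.43 Å, the calculated length 2.32 Å. By how far its bonds have changed, this is an early transition state.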